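I start with what is drawn. The reactant is `NN/[N:6]=[CH:7]/O`. C7 carries a hydroxyl group and the hydrogen H7, and it is joined by a double bond to N6. On its other side N6 carries a chain of two further nitrogens. The product is `[H]/[O+]=[C-:7]\[NH:6]NN`. There the former H7 sits on N6, and C7 is drawn with a negative formal charge next to a positively charged oxygen. The list of changes is short. C7-H7 breaks. N6-H7 forms. The hydrogen moves from one atom to its direct neighbour.

What would one expect from this alone? The forecaster pictured a tight three-centre arrangement for the moving hydrogen. It reasoned that the hydrogen leaves a strong bond to carbon, and that the lone pair on nitrogen would be poorly aligned to take it, so the barrier should be large. The forecaster thought the nitrogen chain on N6 would push the barrier up somewhat. The forecaster judged the step to be uphill, so the transition state should look like the product and come late. It expected the bond to carbon to be stretched before the new bond to nitrogen is properly made. The forecaster concluded that the passage would be a single one, through one transition state.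

Now I walk the path. I need my conventions fixed. On energies: unless something else is named, an energy here is an electronic energy at B3LYP-D3(BJ)/def2-SVP in the gas phase, and a barrier is counted from the minimum at the reactant end of the path. On bonds: by bond order is meant the Wiberg bond order in the IAO basis.

I go straight to the top and look at where H7 stands between its two partners. 48% into the stretch of the path in which the bonds change, the electronic energy at B3LYP-D3(BJ)/def2-SVP in the gas phase stands at 74.6 kcal/mol above the minimum at the reactant end of the path; N6-H7 is 1.30 Å long (bond order 0.42), C7-H7 is 1.31 Å long (0.47). That is the summit, and I note it as a 74.6 kcal/mol barrier in electronic energy above the minimum at the reactant end of the path at B3LYP-D3(BJ)/def2-SVP in the gas phase. A single-point energy on the same geometry gives a 71.3 kcal/mol barrier in electronic energy above the minimum at the reactant end of the path at ωB97M-V/def2-TZVP//B3LYP-D3(BJ)/def2-SVP in the gas phase. As to the height, the blind forecast of 68.0 kcal/mol for the barrier in electronic energy above the minimum at the reactant end of the path at B3LYP-D3(BJ)/def2-SVP in the gas phase was 6.6 kcal/mol too low.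

Where on the path is this summit? The transition state comes at 48% of the stretch of the path in which the bonds change. How do the two bonds stand there? C7-H7 and N6-H7 are about equally far along at the transition state. Concerning the position, the blind forecast that the transition state would be late does not hold: judged by how far the bond changes have come, the transition state is central.

Next I look at each bond's own midpoint. C7-H7 reaches half of its change at 46% of the stretch of the path in which the bonds change. N6-H7 reaches half of its change at 50% of that stretch. For the sequence of the two bonds: the blind forecast that C7-H7 would change before N6-H7 along the path stays open: the calculation does not settle it.

I move on toward the product end and look at H7 once again, now on the nitrogen side. 72% into the stretch of the path in which the bonds change, the electronic energy at B3LYP-D3(BJ)/def2-SVP in the gas phase stands at 68.9 kcal/mol above the minimum at the reactant end of the path; N6-H7 is 1.14 Å long (bond order 0.66), C7-H7 is 1.46 Å long (0.23).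

One question is left: how many stages does the path have? The blind forecast that the path would run in one stage holds: the path has a single stage.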